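Bonds to make in `C1[CH:3]=[CH:8][CH:4]=[CH:5]1.O=C/[CH:6]=[CH:1]/C(F)(F)F>>O=C[C@@H:6]1[C@H:3]2C[C@H:5]([CH:4]=[CH:8]2)[C@H:1]1C(F)(F)F`: C3-C6 forms and C5-C1 forms, two new carbon-carbon bonds. As drawn, from left to right, this step is a Diels-Alder reaction.

On the left, `[CH:8]1=[CH:3]C[CH:5]=[CH:4]1` is cyclopentadiene, a five-membered carbon ring: its double bonds are C3-C8 and C4-C5, the single bond C8-C4 links them, and the unlabelled methylene carbon joins C3 to C5. The other reactant, `O=C/[CH:6]=[CH:1]/C(F)(F)F`, has one carbon-carbon double bond, C6-C1, drawn trans. C6 carries a formyl group and C1 carries a trifluoromethyl group, and each of the two also has one hydrogen.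

On the right stands one bicyclic molecule, `O=C[C@H:6]1[C@H:1](C(F)(F)F)[C@H:5]2[CH:4]=[CH:8][C@@H:3]1C2`. C3-C8 drops to a single bond. C4-C5 drops to a single bond. C6-C1 drops to a single bond. C8-C4 rises to a double bond, the one carbon-carbon double bond of the product. The new six-membered ring runs C3, C8, C4, C5, C1, C6, and the methylene carbon bridges C3 and C5 across it. All four of C3, C5, C6 and C1 are drawn with defined stereochemistry.

One set of geometries, optimised at B3LYP-D3(BJ)/def2-SVP, serves both levels; each reaction energy is taken between the separate, relaxed molecules of the two sides; all energies are electronic energies in the gas phase. At B3LYP/def2-SVP this step's reaction energy is -22.0 kcal/mol; at B3LYP-D3(BJ)/def2-SVP it is -31.6 kcal/mol; the shift is -9.6 kcal/mol. For this class (4,069 counted steps), the median shift is -9.3 kcal/mol, with eight of ten between -11.3 kcal/mol and -7.7 kcal/mol; among those counted, this step lies inside that span. On a further step of the class, its reaction energy at B3LYP/def2-SVP less 9.3 kcal/mol stands for the one at B3LYP-D3(BJ)/def2-SVP, give or take 2.0 kcal/mol (how far the span above reaches from its median); what the margin covers is the shift's spread among the counted steps, not the error of either level. On this step: -22.0 kcal/mol less 9.3 kcal/mol gives -31.3 kcal/mol, against -31.6 kcal/mol at B3LYP-D3(BJ)/def2-SVP; the difference, 0.3 kcal/mol, is inside the margin.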